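Which groups sit at the reacting atoms of `C[C@H:7]1[CH:6]=[CH:8][CH2:1][O:3][S@:4]1=O>>C/[CH:7]=[CH:6]\[CH:8]=[CH2:1].O=[S:4]=[O:3]`? C7 carries a methyl group and one hydrogen and is bonded to S4. C1 is a methylene carbon bonded to O3, and S4 carries a second oxygen by a double bond.

As drawn, from left to right, this step is a retro-hetero-Diels-Alder loss of sulfur dioxide from a sultine to a diene.

What stands on each side? On the left is one molecule, `C[C@H:7]1[CH:6]=[CH:8][CH2:1][O:3][S@:4]1=O`, a ring of six atoms holding sulfur, oxygen and four carbons, with one carbon-carbon double bond in the ring. On the right are two molecules: the open-chain diene `[CH2:1]=[CH:8]/[CH:6]=[CH:7]\C`, with the methyl group at its C7 end and a methylene at its C1 end, and sulfur dioxide, `O=[S:4]=[O:3]`, made of S4, O3 and the second oxygen.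

Which bonds are gone? C7-S4 breaks, and C1-O3 breaks.

Which bonds are new on the product side? C7-C6 rises to a double bond, and C8-C1 rises to a double bond. C6-C8 drops to a single bond. O3-S4 rises to a double bond, which gives S4 two double bonds to oxygen.

A reaction energy is the difference between the separate, relaxed molecules of the two sides; one set of geometries, optimised at B3LYP-D3(BJ)/def2-SVP, serves both levels; the comparison is of electronic energies in the gas phase.

This step's reaction energy is 15.2 kcal/mol at B3LYP-D3(BJ)/def2-SVP and 9.6 kcal/mol at ωB97M-V/def2-TZVP: a shift of -5.6 kcal/mol.

Over 326 counted steps of this class, the same change of level shifts the reaction energy by -5.8 kcal/mol in the median, by -6.9 kcal/mol to -4.1 kcal/mol in eight of ten; among those counted, this step lies inside that span.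

For a further step of this class, take 5.8 kcal/mol off the value at B3LYP-D3(BJ)/def2-SVP, and the result estimates that step's reaction energy at ωB97M-V/def2-TZVP, give or take 1.7 kcal/mol, that span's farthest reach from its median; the margin tells how well the one level can stand in for the other in this class, not how accurate either is.

For this step the rule yields 15.2 kcal/mol less 5.8 kcal/mol, that is 9.4 kcal/mol; the calculation at ωB97M-V/def2-TZVP has 9.6 kcal/mol, a gap of 0.2 kcal/mol, inside the margin.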